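`c1ccc(-c2ccc[c:1]([N:5]=[N+:2]=[N-:9])[n:6]2)cc1`

The bond to make is N6-N9 and no bond has to break outright, going by `c1ccc(-c2ccc[c:1]([N:5]=[N+:2]=[N-:9])[n:6]2)cc1>>c1ccc(-c2ccc[c:1]3[n:5][n:2][n:9][n:6]23)cc1`. The step drawn here, read from left to right, is an azide-tetrazole ring closure. The reactant is a single molecule, a pyridine ring with two substituents. Ring nitrogen N6 is bonded on one side to C1 and on the other side to a ring carbon that carries a phenyl group. C1 carries the azide group through N5. That group is a chain of three nitrogens, N5, N2 and N9, drawn with double bonds along it, with a formal plus charge on the middle atom N2 and a formal minus charge on the terminal atom N9. The three remaining carbons of the pyridine ring carry only hydrogens. N5 is the chain's link to the ring, and N9 is its open end. C1 is bonded to both N5 and N6, so joining N9 to N6 closes a ring. There is no second molecule in this step, and no atom leaves. In the product, N6-N9 is the new bond, and it completes a five-membered ring of C1, N5, N2, N9 and N6. This ring shares C1 and N6 with the six-membered pyridine ring. N6 now bears three ring bonds, and the formal charges of the azide group are gone. C1-N5, drawn single in the reactant, gains double-bond character. N2-N5, drawn double in the reactant, loses double-bond character, and N2-N9, also drawn double in the reactant, is now a bond of the new ring. The phenyl group stays on its carbon, bonded to N6.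

The geometries come from B3LYP-D3(BJ)/def2-SVP; the barriers, electronic energies in the gas phase, count from the reactant at its lowest located minimum. This step's barrier reads 21.7 kcal/mol at B3LYP/def2-SVP and 20.6 kcal/mol at B3LYP-D3(BJ)/def2-SVP, a move by -1.1 kcal/mol. Its class, 355 steps computed alike, has a median of -0.6 kcal/mol for that change, with eight of ten from -1.0 kcal/mol to -0.5 kcal/mol: this step lies under the lower end of that span. Add the class's median to a barrier at B3LYP/def2-SVP: in eight of ten or more of these steps the sum lay within 0.4 kcal/mol of the barrier at B3LYP-D3(BJ)/def2-SVP; on a next step of the class allow for as much. Tried on this step: 21.1 kcal/mol expected, 20.6 kcal/mol found at B3LYP-D3(BJ)/def2-SVP: off by 0.5 kcal/mol, outside the allowance.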